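In `COC(=O)C[N+:2](=[CH2:9])[O-:6].N#Cc1cccc([C:7]#[CH:1])c1>>COC(=O)C[N:2]1[CH2:9][C:7](c2cccc(C#N)c2)=[CH:1][O:6]1`, the methylene carbon C9 and the oxygen O6 of the nitrone both sit on N2, and N2 also carries a (methoxycarbonyl)methyl group. On the alkyne, C7 bears the aryl ring with its cyano group, and C1 bears only hydrogen. C9-C7 and O6-C1 form, C7-C1 drops from a triple to a double bond, and C9-N2 drops to a single bond, which closes a ring of five atoms. The second member, `CC[N+:2](=[CH2:9])[O-:6].N#Cc1cccc([C:7]#[CH:1])c1>>CC[N:2]1[CH2:9][C:7](c2cccc(C#N)c2)=[CH:1][O:6]1`, has an ethyl group on N2 and is otherwise the same. The one change stands on N2, next to C9 and O6, the nitrone atoms that form new bonds.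

The forecaster reasoned that the cyano group would drain density from the triple bond and make the alkyne the acceptor partner. It reasoned that the donating ability of the nitrone should then govern the step. The forecaster thought the ethyl group would leave the filled orbital of the nitrone relatively high. The forecaster expected the ester group to pull density from N2 through the intervening carbon, to lower that orbital and to widen the gap to the acceptor orbital of the alkyne. The forecaster concluded that the ethyl member would have the lower barrier. The forecaster judged that the gap would be small since the group would be remote from the forming bonds.

Energies are given in electronic energy at ωB97M-V/def2-TZVP//B3LYP-D3(BJ)/def2-SVP in the gas phase and a barrier is counted from the separated molecules, unless something else is named. The blind forecast that the ethyl member would have the lower barrier does not hold: the barrier in electronic energy above the separated molecules at ωB97M-V/def2-TZVP//B3LYP-D3(BJ)/def2-SVP in the gas phase for the (methoxycarbonyl)methyl member, 10.0 kcal/mol, is lower than that for the ethyl member, 13.1 kcal/mol. On the size of the gap, the blind forecast of 1.2 kcal/mol for the gap by which the ethyl member would lie below the other, both barriers taken in electronic energy above the separated molecules at ωB97M-V/def2-TZVP//B3LYP-D3(BJ)/def2-SVP in the gas phase, came out 4.3 kcal/mol too large. In the calculation, the barrier in electronic energy above the separated molecules at ωB97M-V/def2-TZVP//B3LYP-D3(BJ)/def2-SVP in the gas phase of the ethyl member lies 3.1 kcal/mol above that of the (methoxycarbonyl)methyl member. For comparison, the barrier in electronic energy above the separated molecules at B3LYP-D3(BJ)/def2-SVP in the gas phase for the ethyl member, 8.2 kcal/mol, is higher than that for the (methoxycarbonyl)methyl member, 4.0 kcal/mol.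

The two steps end in the rings `COC(=O)C[N:2]1[CH2:9][C:7](c2cccc(C#N)c2)=[CH:1][O:6]1` and `CC[N:2]1[CH2:9][C:7](c2cccc(C#N)c2)=[CH:1][O:6]1`, and the reaction energy in electronic energy between the separate, relaxed molecules of the two sides at ωB97M-V/def2-TZVP//B3LYP-D3(BJ)/def2-SVP in the gas phase for the ethyl member, -50.2 kcal/mol, is higher than that for the (methoxycarbonyl)methyl member, -54.2 kcal/mol. The saddle points come next. Bond orders are Wiberg bond orders in the IAO basis, at B3LYP-D3(BJ)/def2-SVP. In the optimised structures, the transition state is early in both members. The two members are about the same in the C9-C7 distance, the share of its change in bond order that C9-C7 has made and the share of its change in bond order that O6-C1 has made, all at the transition state. Bond by bond, at the transition state of the (methoxycarbonyl)methyl member, O6-C1 and C9-C7 are about equally far along.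

The distances between the reacting atoms remain to be read. The (methoxycarbonyl)methyl member shows C9-C7 at 2.28 Å and O6-C1 at 2.03 Å at the transition state of the (methoxycarbonyl)methyl member, and the ethyl member shows C9-C7 at 2.27 Å and O6-C1 at 1.96 Å at the transition state of the ethyl member. Of the two bonds, O6-C1 at the transition state of the (methoxycarbonyl)methyl member, 2.03 Å, is longer than that bond at the transition state of the ethyl member, 1.96 Å. How does the barrier go with the O6-C1 distance at the transition state?

In this pair the lower barrier in electronic energy above the separated molecules at ωB97M-V/def2-TZVP//B3LYP-D3(BJ)/def2-SVP in the gas phase goes with the longer O6-C1 distance at the transition state.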